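In `N#CC[C:8]#[N+:2][N-:1][C:5]1=[C:4]([CH3:10])CCCC1>>N#CC/[CH:8]=[N:2]/[N:1]=[C:5]1/CCCC[C:4]1=[CH2:10]`, one bond has to be made, H10-C8, and one has to be broken, H10-C10. The hydrogen H10 starts on C10, the methyl carbon attached to C4, and ends on C8, the carbon that carries the cyanomethyl group and is triply bonded to N2 in the reactant as drawn. The drawing asks for more along the chain between them: C10-C4 rises to a double bond, C5-N1 rises to a double bond, C4-C5 drops to a single bond and N2-C8 drops to a double bond. C4 and C5 both belong to a six-membered ring, which stays closed, and the formal charges on N1 and N2 are absent from the product as drawn.

The step drawn here, read from left to right, is a [1,6] shift of hydrogen from a methyl group, cis to the dipole on the far carbon of the vinyl group, to the nitrile carbon of an N-vinyl nitrile imine, giving an azine. This shift is one of two rival steps of this nitrile imine, and this calculation does not show it to beat the other, ring closure to a 4H-pyrazole.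

The saddle point and the minima on both sides were optimised at B3LYP-D3(BJ)/def2-SVP. Three further levels enter as single points on those geometries. How high is the saddle point for moving H10 from C10 to C8, and how far does that number differ from level to level? What does the reaction energy come to at each level?

What follows is electronic energy at B3LYP-D3(BJ)/def2-SVP in the gas phase, with each barrier counted from the reactant at its lowest located minimum, wherever nothing else is named.

The shifts come before the barriers themselves, beginning with the levels that share the basis set of the geometry's own level. With B3LYP-D3(BJ)/def2-SVP as the reference, B3LYP/def2-SVP//B3LYP-D3(BJ)/def2-SVP gives a barrier, counted from the reactant at its lowest located minimum, that is 1.8 kcal/mol higher, in electronic energy in the gas phase. The second level on that basis set is next. With B3LYP-D3(BJ)/def2-SVP as the reference, ωB97X-D/def2-SVP//B3LYP-D3(BJ)/def2-SVP moves the barrier, counted from the reactant at its lowest located minimum, by no more than 0.4 kcal/mol, in electronic energy in the gas phase: the two values count as about the same. The change of basis set remains. With B3LYP-D3(BJ)/def2-SVP as the reference, B3LYP-D3(BJ)/6-31G(d)//B3LYP-D3(BJ)/def2-SVP moves the barrier, counted from the reactant at its lowest located minimum, by no more than 0.7 kcal/mol, in electronic energy in the gas phase: the two values count as about the same.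

Now the barriers, in that order of levels. Moving H10 from C10 to C8 costs a barrier that comes to 25.4 kcal/mol above the reactant at its lowest located minimum, in electronic energy at B3LYP-D3(BJ)/def2-SVP in the gas phase. The first single point yields a barrier that comes to 27.2 kcal/mol above the reactant at its lowest located minimum, in electronic energy at B3LYP/def2-SVP//B3LYP-D3(BJ)/def2-SVP in the gas phase. The second single point yields a barrier that comes to 25.8 kcal/mol above the reactant at its lowest located minimum, in electronic energy at ωB97X-D/def2-SVP//B3LYP-D3(BJ)/def2-SVP in the gas phase. The third single point yields a barrier that comes to 24.7 kcal/mol above the reactant at its lowest located minimum, in electronic energy at B3LYP-D3(BJ)/6-31G(d)//B3LYP-D3(BJ)/def2-SVP in the gas phase.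

Where does the azine stand against the nitrile imine? For the geometry's own level the calculation has a reaction energy of -19.0 kcal/mol between the reactant and the product, each at its lowest located minimum, in electronic energy at B3LYP-D3(BJ)/def2-SVP in the gas phase. The first single point on the same structures comes with a reaction energy of -19.1 kcal/mol between the reactant and the product, each at its lowest located minimum, in electronic energy at B3LYP/def2-SVP//B3LYP-D3(BJ)/def2-SVP in the gas phase. The second comes with a reaction energy of -22.5 kcal/mol between the reactant and the product, each at its lowest located minimum, in electronic energy at ωB97X-D/def2-SVP//B3LYP-D3(BJ)/def2-SVP in the gas phase. The third comes with a reaction energy of -21.2 kcal/mol between the reactant and the product, each at its lowest located minimum, in electronic energy at B3LYP-D3(BJ)/6-31G(d)//B3LYP-D3(BJ)/def2-SVP in the gas phase.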